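I begin with the drawing. The parent reaction is `COc1ccc([C:9](=[O:1])[CH:6]=[C:10]=[O:3])cc1.[CH2:7]=[O:5]>>COc1ccc([C:9]2=[CH:6][C:10](=[O:3])[O:5][CH2:7][O:1]2)cc1`. C9 carries O1 and the methoxyphenyl ring. C6 links C9 to C10, and C10 carries O3. The partner is the aldehyde, with C7 bonded to O5.

The second reaction differs in one group: `COc1ccc([C:9](=[O:1])[CH:6]=[C:10]=[O:3])cc1.FC(F)(F)[CH:7]=[O:5]>>COc1ccc([C:9]2=[CH:6][C:10](=[O:3])[O:5][C@@H:7](C(F)(F)F)[O:1]2)cc1`. The trifluoromethyl group sits on C7 itself. C7 is an atom that gains a bond. O1-C7 is the new bond there. O5 is next to C7, and C10-O5 is the other new bond. The product is drawn with a six-membered ring. I fix that reading and move on.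

Now, what would a forecaster make of this change? The forecaster reasoned that C10 would be strongly electrophilic. O5 should then be the nucleophilic end of the aldehyde. The forecaster reasoned that the trifluoromethyl group would pull electron density from the aldehyde. That should make O5 a weaker donor toward C10. It should also make C7 more electrophilic and lower the empty orbital of the aldehyde. The forecaster judged that the activation of C7 would outweigh the weakened donor. The forecaster expected the trifluoromethyl aldehyde to have the lower barrier and guessed a definite gap.

Unless something else is named, an energy here is an electronic energy at ωB97M-V/def2-TZVP on geometries from B3LYP-D3(BJ)/def2-SVP in the gas phase, and a barrier is counted from the separated molecules. On the direction of the effect, the blind forecast that the trifluoromethyl member would have the lower barrier holds: the barrier in electronic energy above the separated molecules at ωB97M-V/def2-TZVP//B3LYP-D3(BJ)/def2-SVP in the gas phase for the hydrogen member, 3.1 kcal/mol, is higher than that for the trifluoromethyl member, 1.8 kcal/mol. The blind forecast of 2.0 kcal/mol for the gap by which the trifluoromethyl member would lie below the other, both barriers taken in electronic energy above the separated molecules at ωB97M-V/def2-TZVP//B3LYP-D3(BJ)/def2-SVP in the gas phase, came out 0.7 kcal/mol too large, which counts as a hit.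

Now I set the two members side by side. The barrier in electronic energy above the separated molecules at ωB97M-V/def2-TZVP//B3LYP-D3(BJ)/def2-SVP in the gas phase of the trifluoromethyl member lies 1.3 kcal/mol below that of the hydrogen member.

Next I look at each transition state. Bond orders are Wiberg bond orders in the IAO basis and charges are IAO charges, at B3LYP-D3(BJ)/def2-SVP. The group stands on C7. That is the atom I ask about now. The charge on C7 at the transition state of the trifluoromethyl member, 0.24 e, is more positive than that at the transition state of the hydrogen member, 0.17 e.

I turn to the two new bonds, O1-C7 and C10-O5. At the transition state of the hydrogen member, O1-C7 and C10-O5 are about equally far along. How evenly do they change in each member? The synchronicity at the transition state of the trifluoromethyl member, 0.81, is smaller than that at the transition state of the hydrogen member, 1.00.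

What about the remaining reacting atoms? The two members are about the same in the mean share of their change in bond order that the two forming bonds have made, the charge on O1, the charge on C10 and the charge on O5, all at the transition state. Where on the path do these structures stand? The transition state is early in both members.

Where does the step end? The reaction energy in electronic energy between the separate, relaxed molecules of the two sides at ωB97M-V/def2-TZVP//B3LYP-D3(BJ)/def2-SVP in the gas phase for the hydrogen member, -35.0 kcal/mol, and that for the trifluoromethyl member, -34.6 kcal/mol, are about the same.

One check remains, the energies of the geometry's own method. The barrier in electronic energy above the separated molecules at B3LYP-D3(BJ)/def2-SVP in the gas phase for the trifluoromethyl member, -4.1 kcal/mol, is lower than that for the hydrogen member, -2.1 kcal/mol.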